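How far along its path does the saddle point of this reaction lie, and where does that stand among reactions of the same class: `[CH2:6]=[O+:8][O-:1].C[C:5](c1ccccc1)=[CH2:2]>>C[C@:5]1(c2ccccc2)[CH2:6][O:8][O:1][CH2:2]1`?

Two new bonds have to be made: C6-C5 and O1-C2. Two bonds drawn double have to give way as well: C6-O8 drops to a single bond, and C5-C2 drops to a single bond. No bond breaks outright, so every atom that enters stays in the product.

Let us put names on what carries these labels. The molecule on the left, `[CH2:6]=[O+:8][O-:1]`, is a chain of three atoms: the methylene carbon C6 is double-bonded to O8, which bears the formal positive charge, and O8 is singly bonded to the terminal oxygen O1, which bears the formal negative charge. The molecule on the right, `C[C:5](c1ccccc1)=[CH2:2]`, is an alkene with C5 and C2 as its two double-bonded carbons.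

As drawn, from left to right, this step is a 1,3-dipolar cycloaddition of a carbonyl oxide to an alkene.

Now look at what each reacting atom carries. C6 bears two hydrogens and has O8 as its one other neighbour. C2 is likewise a methylene end with two hydrogens. C5 is the substituted end of the alkene: it carries a methyl group and a phenyl ring, and the phenyl ring is attached directly to it, right beside the double bond. O1 carries no substituent at all; its one neighbour is O8.

Follow the labels and you see how the ends pair up: the carbon end of the three-atom chain, C6, goes to the substituted alkene carbon C5, and the oxygen end, O1, goes to the methylene end C2. The product, `C[C:5]1(c2ccccc2)[CH2:6][O:8][O:1][CH2:2]1`, is a saturated ring of five atoms, three carbons and two oxygens. Read round it from C5 and you meet C6, then O8, then O1, then C2, and then C5 again. The oxygen-oxygen bond of the starting chain stays inside that ring, and the formal charges on O8 and O1 are gone. C5 now has four carbon neighbours: the methyl carbon, the phenyl ring's attached carbon, C6 and C2.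

A bond's progress is the share made of its change in Wiberg bond order from end to end of the path; the energies, electronic, in the gas phase, at B3LYP-D3(BJ)/def2-SVP, count from the complex of the two partners. 1.9 kcal/mol up to the saddle point, -55.0 kcal/mol from end to end of the path. At the saddle point C6-C5 measures 2.42 Å (bond order 0.21) and O1-C2 measures 2.35 Å (bond order 0.22). The 66 steps of its class, computed alike, have a median of 21% for how far the two forming bonds have come at the saddle point, and eight of ten lie between 17% and 27%; here it is 20% on the mean: this step lies inside that span. Of these steps the half with a reaction energy of -52.5 kcal/mol or under has its saddle points at a median of 20%, the other half at 25%: in this class the bonds have come less far at the saddle points of the more downhill steps; this step is of the more downhill half. Beside two other classes computed alike, from the most downhill on, each with its median reaction energy and the median of how far the bonds have come at its saddle points: this step's class, 66 steps: -52.5 kcal/mol, 21%; a ring closure of an alpha-diazoimine to a 1,2,3-triazole, 70 steps: -21.4 kcal/mol, 20%; a Nazarov cyclisation, 134 steps: -5.8 kcal/mol, 40%. In this step's class the bonds have come within 6 points of the class's median in eight of ten or more of the steps: so much to allow for on a next step of the class; less far the more downhill that next step is.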